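A: The step is `N1(C(=O)c2ccccc2)N=C(C)C[C@@H]1c1[c:7](c(C)ccc1)[O-:5].C[CH2:4][Br:6]>>[CH2:4](C)[O:5][c:7]1c(cccc1[C@@H]1N(N=C(C)C1)C(c1ccccc1)=O)C.[Br-:6]`, and O5-C4 has to form while C4-Br6 has to break. In kind, the step is a halide displacement at carbon by an aryloxide.

B: What sits on the reacting atoms?

A: In the substrate, O5 bears the formal negative charge and is bonded to the aromatic carbon C7. In the bromoethane, C4 carries a methyl group and two hydrogens besides Br6.

B: And what stands next to C7?

A: The aryl ring holds a methyl group and a five-membered ring with two nitrogens in it. Each stands on a ring carbon bonded to C7. The benzoyl group sits on a nitrogen of the five-membered ring.

B: And the other side of the arrow?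

A: In the product, O5 is bonded to both C7 and C4, and Br6 stands alone as bromide with the formal negative charge.

B: Then the geometry. What angle do the three reacting atoms make at the transition state?

A: The optimised structure has O5-C4-Br6 at 165° at the transition state.

B: How long are the two reacting bonds in the three pictures?

A: The bromoethane has a C4-Br6 separation of 1.98 Å at the start of the path, and the product has O5-C4 of length 1.45 Å at the path's product end. The saddle point shows 2.09 Å for O5-C4 and 2.43 Å for C4-Br6 at the saddle.

B: Here bond orders (Wiberg) and charges stem from GFN2-xTB. How far has each bond come at the transition state?

A: The computation yields an O5-C4 bond order of 0.31 in the transition structure and a C4-Br6 bond order of 0.52.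

B: What about the bond between O5 and the aromatic ring at the saddle point?

A: That structure shows a C7-O5 bond order of 1.29.

B: Which partner gives electrons?

A: In the calculation, the substrate has given up charge at the transition state, and the bromoethane has taken up charge at the saddle point.

B: How high is the step, then?

A: Both geometries and energies are those of a neural network potential, OrbMol v2. For the energies, numbers mean gas-phase electronic energy, measured from the complex of the two partners, where nothing else is named. This step has a barrier that comes to 13.6 kcal/mol. The barrier belongs to a single starting conformer. The potential approximates ωB97M-V with def2-TZVPD.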